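Note to self, worked through from the drawing: `C(=O)(N1C[C@@H](CCC1)n1c2ncnc(c2c(n1)[C:4]#[CH:8])N)C=C.C1C([N:9]=[N+:1]=[N-:5])CCCC1>>C1CC([n:9]2[cH:8][c:4](-c3nn([C@H]4CN(CCC4)C(=O)C=C)c4ncnc(c43)N)[n:5][n:1]2)CCC1`.

The forecaster pictured the azide and the alkyne joining with no metal present, both new bonds forming in one step through a bent azide and a bent alkyne. In kind, the step is a cycloaddition of an azide to a terminal alkyne that gives the 1,4-triazole. Reading the drawing: C8 is the terminal alkyne carbon and carries a hydrogen, and C4 is the internal alkyne carbon, attached to the fused ring system. N9 carries the cyclohexyl group, and N5 is the terminal nitrogen of the azide. C8-N9 and C4-N5 are the new bonds. The forecaster was given the structures, the bonds that change, the method and what was asked, but no number.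

On the barrier, the forecaster reasoned that the azide must bend and the alkyne must distort before bonding repays the cost. The forecaster thought the heteroaryl group would make the alkyne somewhat more electron-poor, and that this should help a little. It expected the amino group on the fused ring to offset part of that help. The forecaster expected dispersion contact between the cyclohexyl group and the flat heterocycle to help as well. The forecaster concluded with one figure for the barrier.

On the geometry, the forecaster reasoned that N5 should carry the larger orbital coefficient and that its bond should run ahead of the bond at N9. The forecaster thought the cyclohexyl group on N9 would discourage close approach. The forecaster judged that the aryl group at C4 would add some cost, but it still expected C4-N5 to be the shorter new bond at the saddle point and C8-N9 the longer.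

Now the calculation. The origin of the energies and geometries is a neural network potential, OrbMol v2. The potential aims to copy ωB97M-V with def2-TZVPD. A small network trained on similar steps at the potential's target DFT level corrected geometries and energies alike. Counting starts at the isolated molecules, in gas-phase electronic energy. Overall, the step as drawn has a -81.8 kcal/mol reaction energy between the separate, relaxed molecules of both sides. For the climb itself, the calculation finds a 19.1 kcal/mol barrier. The blind guess of 18.0 kcal/mol for the barrier ended up 1.1 kcal/mol too low. The barrier comes from a single starting conformer.

Turning to the bonds, charges and Wiberg bond orders come from GFN2-xTB. The saddle point shows C8-N9 with a bond order of 0.26 at the saddle point and C4-N5 with a bond order of 0.23. Within the old alkyne and azide units, the same structure has C8-C4 with a bond order of 2.54, N9-N1 with a bond order of 1.50 and N1-N5 with a bond order of 2.07.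

For scale, the product has C8-N9 at 1.35 Å at the path's end and C4-N5 measuring 1.36 Å at the product end. Back at the saddle point, the computed structure shows C8-N9 of length 2.11 Å in the transition structure. The guess of 2.22 Å for C8-N9 came out 0.11 Å too long. On the other new bond, the same structure has a C4-N5 separation of 2.21 Å at the saddle point. The guess of 2.05 Å for C4-N5 lay 0.16 Å too short. A hydrogen bond that is not drawn joins a hydrogen on nitrogen to N5 at the end.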